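Notes to self, azide plus acrylamide cycloaddition. Start at the reactant end, where every bond is still as drawn. The azide is `N#CC[N:9]=[N+:6]=[N-:8]`: a cyanomethyl group hangs on N9, N6 is the central nitrogen with the formal positive charge, and N8 is the terminal nitrogen with the formal negative charge. The alkene is `NC(=O)[CH:1]=[CH2:2]`: C1 carries the primary amide group, and C2 is the unsubstituted methylene end. The product is `N#CC[N:9]1[N:6]=[N:8][CH2:2][C@H:1]1C(N)=O`, a five-membered ring holding three nitrogens and two carbons.

Reading the change off the drawings. N9-C1 forms, which puts the substituted nitrogen next to the amide-bearing carbon. N8-C2 forms, joining the terminal nitrogen to the methylene end. C1-C2 drops to a single bond. N9-N6 drops to a single bond as well. N6 and N8 are drawn doubly bonded on both sides, and the formal charges on them are gone in the product. C1 becomes a stereocentre. At the transition state the reacting atoms form a ring of five atoms, and the alkene partner is s-trans.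

Questions to carry along the path. How many stages does the path have? Where in the bond-changing stretch does the transition state lie? How long are the two new bonds at the points I look at, and what are their bond orders there? When does each new bond reach the midpoint of its own change? How high is the barrier?

Conventions, so I do not trip over them later. For the bonding, the charges are IAO charges and the bond orders are of Wiberg's kind, in the IAO basis. For the energies, barriers are counted from the complex of the two partners; unless something else is named they are given in electronic energy, in the gas phase, at B3LYP-D3(BJ)/def2-SVP.

On the number of stages: the path has a single stage.

Now walk it. The thing to watch at each stop is the pair of nitrogen-carbon contacts, length and bond order side by side, plus the energy. The opening stop is on the reactant side of the stretch: at 24% of the stretch of the path in which the bonds change the electronic energy at B3LYP-D3(BJ)/def2-SVP in the gas phase is 16.5 kcal/mol above the complex of the two partners, with N9-C1 at 2.38 Å (bond order 0.12), N8-C2 at 2.38 Å (0.15).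

Next thing to look at is the top of the profile and how the same two contacts stand around it. For its location, the transition state lies at 46% of the stretch of the path in which the bonds change. As a verdict on that position, judged by how far the bond changes have come, the transition state is early.

The stop right past the top is the midpoint of the stretch, same two contacts again: at 50% of the stretch of the path in which the bonds change the electronic energy at B3LYP-D3(BJ)/def2-SVP in the gas phase is 20.5 kcal/mol above the complex of the two partners, with N9-C1 at 2.12 Å (bond order 0.35), N8-C2 at 2.06 Å (0.45).

Then the midpoints of the individual bonds, each stated for itself. N9-C1 reaches half of its change at 60% of the stretch of the path in which the bonds change. N8-C2 reaches half of its change at 54% of that stretch.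

Last question, the height. The path's own top corresponds to a 20.7 kcal/mol barrier in electronic energy above the complex of the two partners at B3LYP-D3(BJ)/def2-SVP in the gas phase. Single points on the same geometries yield a 24.5 kcal/mol barrier in electronic energy above the complex of the two partners at ωB97M-V/def2-TZVP//B3LYP-D3(BJ)/def2-SVP in the gas phase.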